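Let us put the step on the board: `C[S@:4](=[O:7])[CH:1]1CCC(C#N)(C#N)C[CH2:8]1>>C[S:4][OH:7].N#CC1(C#N)CC[CH:1]=[CH:8]C1`. The step drawn here, read from left to right, is a sulfoxide syn elimination.

The forecaster pictured a cyclic transition state in which O7 would pluck H8 from C8. On the drawing we can see what has to change: H8-C8 breaks, H8-O7 forms, C1-S4 breaks, S4-O7 drops from a double to a single bond, and the ring bond C1-C8 gains double-bond character. We can also see that the two cyano groups stand together on one ring carbon, and that this carbon is bonded to neither C1 nor C8.

The forecaster reasoned that these groups could not conjugate with the new double bond. It thought they would exert only a weak inductive pull, and it argued that this pull should lower the barrier slightly. The forecaster judged that the ring would let the sulfinyl group and the hydrogen on C8 come near each other at no great cost. The methyl group on sulfur should add no penalty either. The forecaster expected the barrier to come near the lower end of the range it had in mind. For the geometry, H8 was expected to stand roughly midway between C8 and O7. The forecaster assumed that C1-S4 would be stretched and still unbroken, and that the alkene would still be unformed. The forecaster concluded that the transition state should be central, and it guessed a length for H8-C8 and a length for C1-S4 to go with that picture.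

So let us go to the calculation and begin with the geometry. The saddle point on this path has a single imaginary frequency of 1116i cm-1. What does that mode carry? Of the stretching of the three forming and breaking bonds in the imaginary mode, H8-O7 makes up 52%. On the sulfur side, of the stretching of the three forming and breaking bonds in the imaginary mode, C1-S4 makes up 0%.

Now we take the bond that gives up the hydrogen. The path opens with H8-C8 measuring 1.10 Å at the reactant end of the path and reaches H8-C8 measuring 1.33 Å at the transition state. The forecast of 1.35 Å for H8-C8 proved 0.02 Å too long, which counts as a hit. On the receiving side, the saddle point has H8-O7 measuring 1.28 Å, and the path closes with H8-O7 measuring 0.98 Å at the product end of the path. Then we look across to sulfur. The path opens with C1-S4 measuring 1.87 Å at the reactant end of the path and reaches C1-S4 measuring 2.42 Å at the transition state. The forecast of 2.20 Å for C1-S4 proved 0.22 Å too short.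

Next we come to the energies. The level is ωB97M-V/def2-TZVP//B3LYP-D3(BJ)/def2-SVP in the gas phase, the energies are given in electronic energy and a barrier is counted from the reactant at its lowest located minimum, unless something else is named. For the step as a whole, the calculation gives a reaction energy of 18.1 kcal/mol at ωB97M-V/def2-TZVP//B3LYP-D3(BJ)/def2-SVP in the gas phase, in electronic energy, between the separate, relaxed molecules of the two sides. The climb to the saddle point comes out as a 36.6 kcal/mol barrier at ωB97M-V/def2-TZVP//B3LYP-D3(BJ)/def2-SVP in the gas phase, in electronic energy, above the reactant at its lowest located minimum. The blind forecast of 31.0 kcal/mol for the barrier in electronic energy above the reactant at its lowest located minimum at ωB97M-V/def2-TZVP//B3LYP-D3(BJ)/def2-SVP in the gas phase proved 5.6 kcal/mol too low.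

Now the bonding. Charges are IAO charges and bond orders are Wiberg bond orders in the IAO basis, at B3LYP-D3(BJ)/def2-SVP. At the saddle point, the migrating hydrogen shows an H8-C8 bond order of 0.47 at the transition state and an H8-O7 bond order of 0.41. The ring bond between the two reacting carbons carries a C8-C1 bond order of 1.34. The bond order of C1-S4 at the transition state, 0.41, is smaller than that of H8-C8, 0.47.

What happens on the sulfinyl group itself? Sulfur carries a charge of 1.02 e on S4 at the reactant end of the path and then a charge of 0.62 e on S4 at the transition state. Oxygen carries a charge of -0.88 e on O7 at the reactant end of the path and then a charge of -0.69 e on O7 at the transition state.

Finally, we ask how far each bond has come. H8-O7 has made 50% of its change in bond order; H8-C8 has made 52% of its change in bond order; C1-S4 has made 52% of its change in bond order. On average the three forming and breaking bonds stand at 51% of their change in bond order, with a synchronicity of 0.99 at the transition state. The blind forecast that the transition state would be central holds: the transition state is central.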